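Look at the reactant, `O=[C:3]1[CH:9]=[C:4](c2ccccc2)[C@@H:8]1Br`, and ask what sits on each ring atom. The ring has four members, all of them carbon. C3 carries the carbonyl oxygen. C9, its neighbour on one side, carries one hydrogen and is joined to C4 by the ring's double bond. C4 carries the phenyl group. C8 stands between C4 and C3, and it carries the bromine and one hydrogen; it is the one stereocentre as drawn. So the bromine sits on the saturated ring carbon, with the carbonyl carbon on one side of it and the phenyl-bearing carbon on the other.

Now you can read the whole step: `O=[C:3]1[CH:9]=[C:4](c2ccccc2)[C@@H:8]1Br>>O=[C:3]=[CH:9]/[C:4](c1ccccc1)=[CH:8]/Br`. Is a partner involved? No: one molecule goes in and one comes out, and every atom of the reactant stands in the product. What has become of the ring? It is gone, and the product is an open chain. Go through the bonds one at a time. C3-C8 breaks, and it is the one bond that breaks; no new bond forms between atoms that were apart. C3-C9 rises to a double bond, so C3 now has two double bonds, one to oxygen and one to C9, and that end of the chain is a ketene. C4-C8 rises to a double bond. C9-C4 drops to a single bond. The phenyl group stays on C4 and the bromine stays on C8, which is now an alkene carbon and no longer a stereocentre.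

How high is the pass that leads from the ring to the chain?

Each number in a solvent rests on single points at the gas-phase geometries, in electronic energy at B3LYP-D3(BJ)/def2-SVP, and is set against the gas phase; the barrier is counted from the minimum at the reactant end of the path; up to 0.5 kcal/mol counts as about the same. The calculation gives this ring opening a barrier of 24.3 kcal/mol in the gas phase. In the conductor-like model acetonitrile raises the barrier by 2.2 kcal/mol and toluene raises it by 1.2 kcal/mol. In SMD acetonitrile raises the barrier by 2.7 kcal/mol and toluene raises it by 1.7 kcal/mol. Which of the two continuum models is used, the conductor-like one or SMD, moves the barrier by no more than 0.5 kcal/mol for either solvent. Charges are IAO charges. The labelled atoms as drawn are the ring carbons C3, C9, C4 and C8, and at them C3-C8 breaks, C3-C9 and C4-C8 rise to double bonds, and C9-C4 drops to a single bond. The labelled atoms bear 0.22 e more charge, whatever its sign, at the transition state than at the reactant end of the path. Of every 100 steps computed alike whose labelled atoms bear over 0.10 e more charge, signs aside, at the transition state, acetonitrile in the conductor-like model lowers the barrier in 64, leaves it about the same in 20 and raises it in 16: this step is one of the 16 with the higher barrier; in SMD acetonitrile raises this step's barrier.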